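`Fc1cccc([C:1]#[N+:5][O-:3])c1.COC[C:9]#[CH:2]>>COC[c:9]1[c:1](-c2cccc(F)c2)[n:5][o:3][cH:2]1`

`Fc1cccc([C:1]#[N+:5][O-:3])c1.FC(F)(F)[C:9]#[CH:2]>>Fc1cccc(-[c:1]2[n:5][o:3][cH:2][c:9]2C(F)(F)F)c1`

Taken from left to right as drawn, each of the two reactions is a 1,3-dipolar cycloaddition of a nitrile oxide to an alkyne.

One group separates the two reactions: C9 bears a methoxymethyl group in the methoxymethyl member and a trifluoromethyl group in the trifluoromethyl member. The left-hand side of each reaction holds two molecules. One is a nitrile oxide, shared by both members, with a fluorophenyl ring on C1, a triple bond between C1 and N5, and the oxygen O3 on N5; N5 carries a formal positive charge and O3 a formal negative one. The other is a terminal alkyne, in which a triple bond joins C2, bearing hydrogen, to C9, bearing the group that varies. The right-hand side of each reaction holds one uncharged molecule, with a five-membered ring running from C1 through N5, O3, C2 and C9 back to C1. That side has two bonds that the left-hand side lacks: C1-C9 and O3-C2. The triple bonds between C1 and N5 and between C9 and C2 are gone, and a ring bond joins each of these atom pairs. The varied group sits directly on C9, an atom whose bonds change: on the left-hand side C9 is an alkyne carbon, and on the right-hand side it is a ring carbon between C1 and C2.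

Two reaction energies within 1.0 kcal/mol of each other are too close to call; otherwise the more negative one is named as the lower; the four numbers rest on the structures optimised in the gas phase; a reaction energy is, for both members, the difference between the separate, relaxed molecules of the two sides, left-hand side subtracted from right-hand side; the reaction energies compared are electronic ones, from the single level B3LYP-D3(BJ)/def2-SVP.

In the gas phase the methoxymethyl member shows a reaction energy of -83.5 kcal/mol, the trifluoromethyl member one of -85.9 kcal/mol: the trifluoromethyl member is lower in reaction energy by 2.4 kcal/mol.

The methoxymethyl member has a reaction energy of -81.7 kcal/mol in a conductor-like polarizable continuum model of acetonitrile, the trifluoromethyl member one of -84.0 kcal/mol; the trifluoromethyl member's reaction energy is the lower of the two, by 2.3 kcal/mol.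

Run the trifluoromethyl member's reaction forwards and the methoxymethyl member's backwards, on paper: the energy of that exchange is the trifluoromethyl member's reaction energy less the methoxymethyl member's.

The shifts from the gas phase to the conductor-like model of acetonitrile are +1.8 kcal/mol (the methoxymethyl member) and +1.9 kcal/mol (the trifluoromethyl member); the difference reads -2.4 kcal/mol in the gas phase and -2.3 kcal/mol in the conductor-like model of acetonitrile and so changes by 0.1 kcal/mol.

In this class, where 245 pairs of 172 reactions are counted, this change of medium shifts a reaction energy by 2.1 kcal/mol and the difference within a pair by 0.4 kcal/mol, median sizes; in eight pairs out of ten the difference changes by at most 0.9 kcal/mol; for the 156 pairs that can be ranked in the gas phase, the ranking in the conductor-like model of acetonitrile is the same in 139, reversed in none and too close to call in 17; this pair is one of the pairs counted for the class.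

For one more pair from the class, take the difference in the conductor-like model of acetonitrile to be its value in the gas phase: within 0.9 kcal/mol of that value eight times out of ten; of the 156 ranked pairs the ranking survives in 139; one reaction energy alone shifts by 2.1 kcal/mol in the median, at least double the 0.4 kcal/mol of a difference; the counts compare one setting with the other and give no verdict on the continuum model.

Held against that rule, this pair's difference changes by 0.1 kcal/mol, within the rule's 0.9 kcal/mol; in the gas phase as in the conductor-like model of acetonitrile, the lower reaction energy belongs to the trifluoromethyl member.

How often such an estimate holds was counted on some computed cases of the class; for further cases it may hold less often.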